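Let us start with what the drawing tells us. One partner is `CC[N+:6](=[CH2:8])[O-:1]`: N6 carries a positive formal charge and an ethyl group, it is double-bonded to the methylene carbon C8 and single-bonded to O1, which carries the negative formal charge. C8 has nothing on it but hydrogens. The other partner is `C1[CH:2]=[CH:4]1`, a ring of three carbons in which C2 and C4 share the double bond and the remaining carbon is a methylene bridging both.

Now the product, `CC[N:6]1[CH2:8][C@@H:2]2C[C@@H:4]2[O:1]1`. Two bonds are new: C8-C2 forms, and O1-C4 forms. In the drawing C8-N6 drops to a single bond, and C2-C4 drops to a single bond as well. The small carbon ring stays intact and ends up fused, along C2 and C4, to a new ring that holds O1, N6 and C8. The ethyl group remains on N6 throughout.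

At the saddle point the reacting atoms O1, N6, C8, C2 and C4 form a ring of five atoms, and the approach located in the calculation is the exo one.

What do we want to know? How high is the barrier on the way to this saddle point? How much energy is set free once both bonds are made? And how does each answer depend on the level we name beside it?

Before any energy goes on the board, we fix our convention: the level is B3LYP-D3(BJ)/def2-SVP in the gas phase and the energies are given in electronic energy, unless something else is named; a barrier is counted from the separated molecules.

With the geometry's own level we find a barrier of 1.6 kcal/mol in electronic energy above the separated molecules at B3LYP-D3(BJ)/def2-SVP in the gas phase. For the whole step, the same calculation gives a reaction energy in electronic energy between the separate, relaxed molecules of the two sides at B3LYP-D3(BJ)/def2-SVP in the gas phase that comes to -56.1 kcal/mol.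

We now keep those structures and take the remaining levels as single points, one name at a time. We write down a barrier of 6.4 kcal/mol in electronic energy above the separated molecules at M06-2X/def2-TZVP//B3LYP-D3(BJ)/def2-SVP in the gas phase. Set against the geometry's own level, in electronic energy in the gas phase, the change from B3LYP-D3(BJ)/def2-SVP to M06-2X/def2-TZVP//B3LYP-D3(BJ)/def2-SVP raises the barrier, counted from the separated molecules, by 4.8 kcal/mol. The step as a whole has a reaction energy in electronic energy between the separate, relaxed molecules of the two sides at M06-2X/def2-TZVP//B3LYP-D3(BJ)/def2-SVP in the gas phase that comes to -56.9 kcal/mol.

The next name on the board brings a barrier of 3.6 kcal/mol in electronic energy above the separated molecules at PBE0-D3(BJ)/def2-TZVP//B3LYP-D3(BJ)/def2-SVP in the gas phase. Here, in electronic energy in the gas phase, the change from B3LYP-D3(BJ)/def2-SVP to PBE0-D3(BJ)/def2-TZVP//B3LYP-D3(BJ)/def2-SVP raises the barrier, counted from the separated molecules, by 2.0 kcal/mol. Beside it we note a reaction energy in electronic energy between the separate, relaxed molecules of the two sides at PBE0-D3(BJ)/def2-TZVP//B3LYP-D3(BJ)/def2-SVP in the gas phase that comes to -58.8 kcal/mol.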